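At the reactant end of the path every bond still stands as drawn on the left of the arrow: `c1coc([C:9]2=[CH:5]CCC[C@@H:1]2[N:8]=[N+:4]=[N-:2])c1>>c1coc([C:9]2=[CH:1]CCC[C@H:5]2[N:2]=[N+:4]=[N-:8])c1`. The carbocycle has six ring atoms, one double bond and a furan ring on one of the alkene carbons. On the left, C9 carries the furan and is double-bonded to C5, while C1, its other neighbour in the ring, carries the azide through N8. Read along the azide: N8 is bound to C1, N4 sits in the middle with the formal positive charge, and N2 holds the formal negative charge at the free end.

Now compare the right side. N2-C5 forms and N8-C1 breaks. C9-C5 drops to a single bond, and C1-C9 rises to a double bond. Nothing changes in the furan ring as drawn, and the three methylene groups between C5 and C1 stay as they are. C9 keeps the furan, and N8 now holds the formal negative charge at the free end. The stereocentre is marked at C1 on the left and at C5 on the right.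

The step drawn here, read from left to right, is a [3,3]-sigmatropic shift of an allylic azide (Winstein rearrangement). The two sides of this step are mirror images of one molecule, which a drawing without stereo marks does not show: the step is degenerate.

As someone who makes compounds like this, I want to know what the step costs and what happens to those four atoms on the way across. Energies and bond orders both come into that. Here, unless something else is named, an energy here is an electronic energy at B3LYP-D3(BJ)/def2-SVP in the gas phase, and a barrier is counted from the minimum at the reactant end of the path. Also, the charges are IAO charges and the bond orders are of Wiberg's kind, in the IAO basis.

Look at N2 and C5, and at N8 and C1, on the climb: at 24% of the stretch of the path in which the bonds change the electronic energy at B3LYP-D3(BJ)/def2-SVP in the gas phase is 18.2 kcal/mol above the minimum at the reactant end of the path, with N2-C5 at 2.43 Å (bond order 0.12), N8-C1 at 1.80 Å (0.65).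

Where does the transition state lie? The transition state lies at 49% of the stretch of the path in which the bonds change.

How far have the bond changes come at that point? Judged by how far the bond changes have come at the transition state, 49% on average (under 40% early, over 60% late), the transition state is central; the per cent of the stretch says where it lies on the way, which is another measure.

How high is the climb to the transition state? The calculation puts it at a barrier of 23.9 kcal/mol in electronic energy above the minimum at the reactant end of the path at B3LYP-D3(BJ)/def2-SVP in the gas phase. Beside it stands a barrier of 26.4 kcal/mol in electronic energy above the minimum at the reactant end of the path at ωB97M-V/def2-TZVP//B3LYP-D3(BJ)/def2-SVP in the gas phase.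

Along the path the bonds change in one stage.

Then take N2, C5, N8 and C1 again on the descent: at 98% of the stretch of the path in which the bonds change the electronic energy at B3LYP-D3(BJ)/def2-SVP in the gas phase is 7.7 kcal/mol above the minimum at the reactant end of the path, with N2-C5 at 1.55 Å (bond order 0.85), N8-C1 at 2.69 Å (0.03).

At 98% of that stretch the path is not yet at its end: the energy there lies 9.5 kcal/mol above the minimum at the product end of the path. The step comes out with a -1.8 kcal/mol reaction energy in electronic energy between the minima at the two ends of the path at B3LYP-D3(BJ)/def2-SVP in the gas phase.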